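`Br[C:3]([CH:7]=[CH2:5])=[CH2:8].C[CH:9]=[O:1]`

Let us start with the bonds. C5-C9 forms and C8-O1 forms; those are the two new links between the diene `[CH2:5]=[CH:7][C:3](=[CH2:8])Br` and the aldehyde `C[CH:9]=[O:1]`. In the diene, C5-C7 drops to a single bond and C3-C8 drops to a single bond, while C7-C3 rises to a double bond. In the aldehyde, C9-O1 drops to a single bond. We write it all in one line: `Br[C:3]([CH:7]=[CH2:5])=[CH2:8].C[CH:9]=[O:1]>>C[C@H:9]1[CH2:5][CH:7]=[C:3](Br)[CH2:8][O:1]1`. The bromine stays on C3 throughout, and the methyl group stays on C9, which becomes a stereocentre in `C[C@H]1CC=C(Br)CO1`. At the saddle point the reacting atoms form a ring of six atoms, and the approach is endo.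

Now to how we hold this structure. The saddle point and the minima on both sides were optimised at B3LYP-D3(BJ)/def2-SVP in the gas phase, and every other level we discuss is a single point on those geometries. What we want to know is this: how high is the barrier at the geometry's own level, and what do the two other levels make of it? And what does each say of the reaction energy?

Before any energy goes on the board, the convention: what follows is electronic energy at B3LYP-D3(BJ)/def2-SVP in the gas phase wherever nothing else is named, with each barrier counted from the separated molecules.

With the geometry's own level we obtain a barrier of 22.0 kcal/mol in electronic energy above the separated molecules at B3LYP-D3(BJ)/def2-SVP in the gas phase. Keeping that basis set, the next level yields a barrier of 29.0 kcal/mol in electronic energy above the separated molecules at B3LYP/def2-SVP//B3LYP-D3(BJ)/def2-SVP in the gas phase. The third level on our board has a barrier of 20.8 kcal/mol in electronic energy above the separated molecules at B3LYP-D3(BJ)/6-31G(d)//B3LYP-D3(BJ)/def2-SVP in the gas phase.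

The reaction energies come in the same order. We begin with a reaction energy of -27.8 kcal/mol in electronic energy between the separate, relaxed molecules of the two sides at B3LYP-D3(BJ)/def2-SVP in the gas phase. Next comes a reaction energy of -22.8 kcal/mol in electronic energy between the separate, relaxed molecules of the two sides at B3LYP/def2-SVP//B3LYP-D3(BJ)/def2-SVP in the gas phase. Then we write down a reaction energy of -28.3 kcal/mol in electronic energy between the separate, relaxed molecules of the two sides at B3LYP-D3(BJ)/6-31G(d)//B3LYP-D3(BJ)/def2-SVP in the gas phase.

Now the shifts against the geometry's own level. For this saddle point, going from B3LYP-D3(BJ)/def2-SVP to B3LYP/def2-SVP//B3LYP-D3(BJ)/def2-SVP, in electronic energy in the gas phase, raises the barrier, counted from the separated molecules, by 7.1 kcal/mol. With the other basis set, going from B3LYP-D3(BJ)/def2-SVP to B3LYP-D3(BJ)/6-31G(d)//B3LYP-D3(BJ)/def2-SVP, in electronic energy in the gas phase, lowers the barrier, counted from the separated molecules, by 1.1 kcal/mol.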